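`O=C1CC[N+:2](=[CH2:3])[N-:6]1.C[C:7]#[C:9]c1ccco1`

Let us begin at the board with what is drawn. In the ring molecule, C3 is a methylene end double-bonded to N2, and N2 carries the plus charge. Its ring neighbour N6 carries the minus charge and sits right beside the ring carbonyl. On the alkyne, C7 bears a methyl group and C9 bears a furyl group. We write the step out in full: `O=C1CC[N+:2](=[CH2:3])[N-:6]1.C[C:7]#[C:9]c1ccco1>>C[C:7]1=[C:9](c2ccco2)[N:6]2C(=O)CC[N:2]2[CH2:3]1`. As drawn, from left to right, this step is a 1,3-dipolar cycloaddition of an azomethine imine to an alkyne. Two bonds form, C3-C7 and N6-C9. C3-N2 drops to a single bond and C7-C9 drops to a double bond. The product carries a new five-membered ring fused to the old one.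

What would we look for before any calculation? The forecaster reasoned that alkynes make poorer partners than alkenes. It reasoned that the carbonyl should calm this dipole too. Both points would make the barrier harder to cross. As for the energy released, the forecaster expected a strongly exothermic step. A triple bond and a charge-separated dipole would give way to two new single bonds and a conjugated double bond. The loss of charge separation should help as well.

How high is the climb, then? We fix our terms first: the level is ωB97M-V/def2-TZVP//B3LYP-D3(BJ)/def2-SVP in the gas phase, the energies are given in electronic energy and a barrier is counted from the separated molecules, unless something else is named. The calculation gives a barrier of 12.0 kcal/mol in electronic energy above the separated molecules at ωB97M-V/def2-TZVP//B3LYP-D3(BJ)/def2-SVP in the gas phase. The blind forecast of 21.0 kcal/mol for the barrier in electronic energy above the separated molecules at ωB97M-V/def2-TZVP//B3LYP-D3(BJ)/def2-SVP in the gas phase proved 9.0 kcal/mol too high.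

Now we walk through the kinds of energy, keeping the same saddle point and the same zero. Zero-point energy is the vibrational energy that a molecule keeps even in its lowest state. With that term included, we have a barrier of 13.1 kcal/mol in electronic energy with zero-point energy above the separated molecules at ωB97M-V/def2-TZVP//B3LYP-D3(BJ)/def2-SVP in the gas phase. Enthalpy brings a barrier of 12.6 kcal/mol in enthalpy above the separated molecules at ωB97M-V/def2-TZVP//B3LYP-D3(BJ)/def2-SVP in the gas phase. Free energy brings a barrier of 26.6 kcal/mol in free energy (harmonic, 1 atm) above the separated molecules at ωB97M-V/def2-TZVP//B3LYP-D3(BJ)/def2-SVP in the gas phase. The low modes take their turn, with a barrier of 26.9 kcal/mol in free energy (low modes after Grimme, 1 atm) above the separated molecules at ωB97M-V/def2-TZVP//B3LYP-D3(BJ)/def2-SVP in the gas phase. Changing the standard state leaves us with a barrier of 24.7 kcal/mol in free energy (harmonic, 1 M) above the separated molecules at ωB97M-V/def2-TZVP//B3LYP-D3(BJ)/def2-SVP in the gas phase and a barrier of 25.0 kcal/mol in free energy (low modes after Grimme, 1 M) above the separated molecules at ωB97M-V/def2-TZVP//B3LYP-D3(BJ)/def2-SVP in the gas phase.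

Next, where do we start the count? The two partners can also sit together as a complex, and from that minimum we get a barrier of 20.2 kcal/mol in electronic energy above the complex of the two partners at ωB97M-V/def2-TZVP//B3LYP-D3(BJ)/def2-SVP in the gas phase. Counted from the complex of the two partners the barrier in electronic energy at B3LYP-D3(BJ)/def2-SVP in the gas phase is 9.8 kcal/mol higher than counted from the separated molecules. The depth of the complex is no sharp number here: in a double-zeta basis close partners borrow each other's basis functions, and that lowers both the complex and the transition state by a few kcal/mol against the separated molecules. In free energy, that same zero carries a barrier of 23.1 kcal/mol in free energy (harmonic, 1 atm) above the complex of the two partners at ωB97M-V/def2-TZVP//B3LYP-D3(BJ)/def2-SVP in the gas phase.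

Where does the step lead? We land on a reaction energy of -56.4 kcal/mol in electronic energy between the separate, relaxed molecules of the two sides at ωB97M-V/def2-TZVP//B3LYP-D3(BJ)/def2-SVP in the gas phase. The blind forecast of -48.0 kcal/mol for the reaction energy in electronic energy between the separate, relaxed molecules of the two sides at ωB97M-V/def2-TZVP//B3LYP-D3(BJ)/def2-SVP in the gas phase proved 8.4 kcal/mol too high. Next comes a reaction energy of -48.1 kcal/mol in electronic energy between the minima at the two ends of the path at ωB97M-V/def2-TZVP//B3LYP-D3(BJ)/def2-SVP in the gas phase. Beside it stands a reaction energy of -49.4 kcal/mol in electronic energy between the minima at the two ends of the path at B3LYP-D3(BJ)/def2-SVP in the gas phase.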